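At the reactant end of the path there are two molecules to read, and a synthetic chemist reads them the way any drawing is read, atom by atom: `CC(C)/[CH:9]=[N+:8]1\CCC(=O)[N-:1]1.C[CH:6]=[O:7]>>CC(C)[C@@H:9]1[N:8]2CCC(=O)[N:1]2[C@@H:6](C)[O:7]1`. The ring partner is `CC(C)/[CH:9]=[N+:8]1\CCC(=O)[N-:1]1`. It is a five-membered ring with two nitrogens side by side and a ring carbonyl group. N8 carries the positive charge and a double bond out to C9, and C9 carries the isopropyl group and one hydrogen. N1 carries the negative charge and is bonded to the carbon of the ring carbonyl group. The other partner, `C[CH:6]=[O:7]`, is acetaldehyde: C6 holds a methyl group and a hydrogen, and O7 is double-bonded to C6.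

The step drawn here, read from left to right, is a 1,3-dipolar cycloaddition of an azomethine imine to a carbonyl group.

Two bonds form in the drawing, C9-O7 and N1-C6. C9-N8 drops to a single bond, and O7-C6 drops to a single bond. The product is `CC(C)[C@H:9]1[O:7][C@H:6](C)[N:1]2C(=O)CC[N:8]12`. Its two five-membered rings share both nitrogens, and it carries no formal charges. The isopropyl group stays on C9 and the methyl group stays on C6, and both of those carbons are drawn as stereocentres. The transition state on this path has the exo shape.

To follow the path, the terms need fixing. Unless something else is named, an energy here is an electronic energy at B3LYP-D3(BJ)/def2-SVP in the gas phase and a barrier is counted from the complex of the two partners. In the same way, bond orders are Wiberg bond orders in the IAO basis and charges are IAO charges.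

Start with C9-O7 and N1-C6 at the reactant side of the path. 1% of the way along the stretch of the path in which the bonds change, the electronic energy at B3LYP-D3(BJ)/def2-SVP in the gas phase lies 1.6 kcal/mol above the complex of the two partners; C9-O7 measures 2.67 Å (bond order 0.03), N1-C6 measures 2.55 Å (0.08).

Where does the transition state lie? 63% of the stretch of the path in which the bonds change lies before the transition state.

How high is it? The climb comes out as a 10.5 kcal/mol barrier at B3LYP-D3(BJ)/def2-SVP in the gas phase, in electronic energy, above the complex of the two partners. The same structure, with its energy taken by a second method, carries a 9.6 kcal/mol barrier at ωB97M-V/def2-TZVP//B3LYP-D3(BJ)/def2-SVP in the gas phase, in electronic energy, above the complex of the two partners.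

How far have the bond changes come there? Judged by how far the bond changes have come at the transition state, 44% on average (under 40% early, over 60% late), the transition state is central; the per cent of the stretch says where it lies on the way, which is another measure.

What do C9-O7 and N1-C6 measure at that spot? 63% of the way along the stretch of the path in which the bonds change, the electronic energy at B3LYP-D3(BJ)/def2-SVP in the gas phase lies 10.5 kcal/mol above the complex of the two partners; C9-O7 measures 2.01 Å (bond order 0.33), N1-C6 measures 1.90 Å (0.49). Along the path the bonds change in one stage.

Now turn to the other side of the transition state, and to C9-O7 and N1-C6 once more. 98% of the way along the stretch of the path in which the bonds change, the electronic energy at B3LYP-D3(BJ)/def2-SVP in the gas phase lies 8.2 kcal/mol below the complex of the two partners; C9-O7 measures 1.50 Å (bond order 0.86), N1-C6 measures 1.53 Å (0.89). At 98% of that stretch the path is not yet at its end: the energy there lies 5.4 kcal/mol above the minimum at the product end of the path. The calculation assigns the step a reaction energy of -13.6 kcal/mol at B3LYP-D3(BJ)/def2-SVP in the gas phase, in electronic energy, between the minima at the two ends of the path.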